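Step as drawn: `O(C)c1c(OC)c(OC)cc(c1)[C@@H]1C[C@@H]1c1[c:6]c(N(C[CH:4]=[CH2:9])C(=O)OC(C)(C)C)c(OC)cc1>>[CH2:9][C@H:4]1CN(C(OC(C)(C)C)=O)c2[c:6]1c([C@H]1C[C@H]1c1cc(c(OC)c(OC)c1)OC)ccc2OC`. Reading the left side, C6 is the ring carbon of the arene that carries the radical. One ring neighbour of C6 bears the nitrogen. The other bears a cyclopropane ring, which in turn carries a trimethoxyphenyl group. A methoxy group sits on the arene carbon next to the nitrogen-bearing one, on the side away from C6. The nitrogen holds a tert-butyl carbamate group and the allyl group. C4 is the inner alkene carbon of that allyl group, one methylene away from the nitrogen, and C9 is the terminal alkene carbon.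

The step is a closure of a five-membered ring by an aryl radical onto an allyl group.

One bond forms, C4-C6, and nothing breaks as drawn. C9-C4 drops to a single bond, and on the right side C9 is a methylene carrying the radical, attached to the new ring at C4.

Open questions. How far apart are the two carbons of the new bond at the saddle point, and how long is the alkene bond there? The optimised structure has C4-C6 at 2.33 Å at the saddle point, beside C9-C4 of length 1.35 Å at the saddle point. For comparison, the alkene bond in the reactant has a C9-C4 distance of 1.32 Å at the path's reactant end. The new ring bond in the product shows C4-C6 measuring 1.53 Å at the path's product end, with C9-C4 at 1.49 Å at the path's product end.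

Now the energies. Here, gas-phase free energy (Grimme's treatment of low modes, 1 atm and 298 K) is meant, measured from the minimum at the start of the path. Both geometries and energies were produced by the neural network potential OrbMol v2. How high is the climb to the saddle point? The closure has a barrier of 5.8 kcal/mol. And where does the step finish? The computation shows a -30.3 kcal/mol reaction energy from one end of the path to the other. The path began from one initial conformer. The potential imitates ωB97M-V with def2-TZVPD.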